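`CC(C)[C:7](=[CH2:1])[CH2:2][S@@:4](C)=[O:3]`

An isopropyl group sits on C7 of the reactant `CC(C)[C:7](=[CH2:1])[CH2:2][S@@:4](C)=[O:3]`, the carbon at the centre of the three-carbon unit. C7 is doubly bonded to the methylene end C1 and singly bonded to the methylene carbon C2. C2 is joined to S4, which bears a methyl group and the oxygen O3, drawn with a double bond. S4 is the one stereocentre in the molecule.

What becomes of these atoms? The reaction as drawn is `CC(C)[C:7](=[CH2:1])[CH2:2][S@@:4](C)=[O:3]>>CC(C)[C:7]([CH2:1][O:3][S:4]C)=[CH2:2]`.

As drawn, from left to right, this step is a [2,3]-sigmatropic rearrangement of an allylic sulfoxide or selenoxide (the Mislow-Evans type).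

Which bonds are made and lost outright? One bond forms and one breaks. C1-O3 forms, joining the methylene end to the oxygen. C2-S4 breaks, and the sulfur leaves the carbon that carried it in the reactant.

What happens to the bonds that stay in place? Three of them change their order as drawn. C1-C7 drops to a single bond. C7-C2 rises to a double bond. S4-O3 drops to a single bond.

Which atoms take part, and which stand aside? At the saddle point C1, C7, C2, S4 and O3 form a ring of five atoms. The isopropyl group on C7 and the methyl group on S4 keep all their bonds, and no hydrogen moves.

What is new in the product `[CH2:2]=[C:7]([CH2:1][O:3][S:4]C)C(C)C`? C1 now bears O3, and C2 is now the methylene end of the double bond. S4 has O3 and its methyl group as its two neighbours. The product is a sulfenate ester, and it has no stereocentre.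

Electronic energies in the gas phase, barriers from the reactant at its lowest located minimum; both levels on geometries from B3LYP-D3(BJ)/def2-SVP. This step's barrier is 15.1 kcal/mol at B3LYP/def2-SVP and 13.7 kcal/mol at B3LYP-D3(BJ)/def2-SVP: it moves by -1.4 kcal/mol. That move has a median of -0.8 kcal/mol in its class (99 steps computed alike) and runs from -1.5 kcal/mol to +0.1 kcal/mol in eight of ten: this step lies inside that span. In eight of ten or more of these steps the class's median, added to the barrier at B3LYP/def2-SVP, gave the barrier at B3LYP-D3(BJ)/def2-SVP to within 0.9 kcal/mol: on a next step of the class computed alike allow for that much. For this step too the sum came within the allowance: 14.3 kcal/mol, 0.6 kcal/mol from its barrier at B3LYP-D3(BJ)/def2-SVP; with nothing added the two barriers lie 1.4 kcal/mol apart; this step is itself among the 99 steps counted. With the geometries unchanged, a better level, ωB97M-V/def2-TZVP, gives this step a barrier of 28.2 kcal/mol.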